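A: How high is the barrier in this step?

B: Take the drawing first, and we will reach that height at the end. `c1ccc(COc2ccc3c(n2)OCC[C:6]3=[O:2])cc1.[RuH:1]<-1<-2<-3<-4<-56(<-[NH2:4]CC[N]6S(=O)(c6ccc(C)cc6)=O)<-[cH]6[cH]1[cH]2[cH]3[cH]4[cH]56>>c1ccc(COc2ccc3c(n2)OCC[C@@H:6]3[OH:2])cc1.[Ru:1]1<-2<-3<-4<-5<-6(<-[cH]7[cH]2[cH]6[cH]5[cH]3[cH]47)[N](S(c2ccc(cc2)C)(=O)=O)CC[NH:4]1`. The energies and geometries are those of a neural network potential named OrbMol v2.

A: What happens in it?

B: In kind, the step is a transfer of two hydrogens, one from ruthenium and one from nitrogen, to a carbonyl group.

A: What sits on the metal?

B: In the starting complex Ru1 bears benzene and a tosylated ethylenediamine. The diamine is bonded to Ru1 through both of its nitrogens, which gives a five-membered ring with the metal. The sulfonyl group sits on one nitrogen, and the other is N4, which carries H4. Ru1 also carries H1 as a hydride.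

A: And the partner?

B: A ketone. C6 is doubly bonded to O2 and belongs to a six-membered ring with one ring oxygen, fused to a pyridine that bears a benzyloxy group. As drawn, C6-H1 and O2-H4 form, and Ru1-H1 and N4-H4 break. The end of the drawing therefore holds an alcohol at C6, and Ru1 keeps its benzene and its diamine.

A: Do the two molecules stay apart, and how do they lie against each other?

B: The two molecules make up a single complex at the start and at the end. In the arrangement computed, the aromatic ring on C6 faces the ring ligand of Ru1.

A: What shape do the reactant form and the product form take?

B: No bond lengths are given for the start and the end, as too few were checked.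

A: And between them?

B: At the transition state C6-H1 comes to 1.23 Å, and Ru1-H1 is 1.96 Å in the transition state. At the transition state N4-H4 measures 1.19 Å, and O2-H4 is 1.32 Å at the transition state. At the saddle point O2-C6 comes to 1.33 Å, and Ru1-N4 is 2.08 Å at the saddle. At the saddle point the angle Ru1-H1-C6 comes to 151°, and the angle N4-H4-O2 is 168° in the transition state. At the transition state the hydride lies nearer to carbon than to the metal but still bridges both, and the proton is on the move.

A: Do both hydrogens travel in a single stage?

B: A stop on the way, at an ion pair in which only the hydride has moved, is not ruled out by this method, and it would mean a second saddle point.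

A: Now the energies, then?

B: OrbMol v2 approximates ωB97M-V/def2-TZVPD; a small network taught at that level on similar steps corrected the electronic energies. Electronic energies hold no zero-point energy, while a hydrogen moves in this step. The zero is the first minimum, in gas-phase electronic energy. The forward step has an activation barrier of 25.7 kcal/mol. The barrier counts from one conformer and arrangement of the partners, and a lower one may exist. The second minimum sits 15.1 kcal/mol above the first, which leaves a barrier that comes to 10.6 kcal/mol for the way back.

A: Does that cover the whole cycle?

B: This is a single step of the cycle, from a complex treated as already formed.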